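`C1[C@H]2O[C@H]2[C@H:9]1[OH:4]`

What is the barrier of the step below in two kinds of calculation, where does it stand among its like, and what allowance does a next step of its kind need? The reacting carbon C9 carries a hydroxyl group, O4 with H4, and one hydrogen, H9, and its two ring neighbours are a methylene carbon and an epoxide carbon: `C1[C@H]2O[C@H]2[C@H:9]1[OH:4]>>[H][H].C1[C@H]2O[C@H]2[C:9]1=[O:4]`. Sorted by what happens to the bonds, this step stands with steps that start from one molecule, from two public data sets, recomputed alike, in which likewise a hydrogen-hydrogen bond forms, a carbon-hydrogen bond breaks, a hydrogen-oxygen bond breaks and a carbon-oxygen single bond becomes a double bond. Membership goes by the changing bonds and by which of them share an atom, not by what else the molecule bears; the largest member has 9 non-hydrogen atoms. The reactant is a bicyclic alcohol in which a four-membered carbon ring shares one carbon-carbon bond with a three-membered epoxide ring. The epoxide oxygen stands two bonds from C9, and the methylene carbon is the one ring carbon that bears two hydrogens. H9 sits on carbon and H4 on oxygen, in one molecule. In this step C9-H9 breaks, O4-H4 breaks and H4-H9 forms, giving dihydrogen, `[H][H]`. O4-C9 rises to a double bond. At the saddle point the reacting atoms C9, O4, H4 and H9 form a ring of four atoms. The other product, `[O:4]=[C:9]1C[C@H]2O[C@@H]12`, is a ketone, with its new carbonyl group in the four-membered ring, next to the epoxide; C9 now bears O4 and its two ring neighbours alone. Gas phase, electronic energies, barriers from the minimum at the reactant end of the path; the geometries come from B3LYP-D3(BJ)/def2-SVP. The barrier of this step: 87.6 kcal/mol at B3LYP-D3(BJ)/def2-SVP; 90.2 kcal/mol at ωB97M-V/def2-TZVP; the move, +2.6 kcal/mol. Its class, 106 steps computed alike, has a median of +2.6 kcal/mol for that change, with eight of ten from +1.9 kcal/mol to +5.4 kcal/mol: this step lies inside that span. The class moves by +2.6 kcal/mol in the median, by less than its allowance; on a single step the median may help or not; for a next step of this class computed alike, add the class's median to its barrier at B3LYP-D3(BJ)/def2-SVP and allow 2.8 kcal/mol either way for the barrier at ωB97M-V/def2-TZVP: eight of ten or more of the counted steps lay inside. This step's own barriers, 87.6 kcal/mol at B3LYP-D3(BJ)/def2-SVP and 90.2 kcal/mol at ωB97M-V/def2-TZVP, differ by 2.6 kcal/mol; the class's median added gives a sum of 90.2 kcal/mol, 0.0 kcal/mol away: within the allowance. This step is one of the 106 steps counted.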